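Student: How close can one come to the barrier and the transition-state geometry of this cycloaddition from the drawn structures alone?

Let us take one case and go through it item by item. A forecaster was shown the drawn structures, the list of bonds that change, the method and the medium, and what was asked. It saw no energy, no length and no bond order from the calculation. The reaction is `COC(=O)[C:6](C#N)=[N+:5]=[N-:9].N#C[C:3]#[CH:8]>>COC(=O)[C@@:6]1(C#N)[N:5]=[N:9][CH:8]=[C:3]1C#N`. To fix the names, partner A is `COC(=O)[C:6](C#N)=[N+:5]=[N-:9]`, which bears N5, C6 and N9, and partner B is `[CH:8]#[C:3]C#N`, which bears C3 and C8.

What can anyone read off the drawing? In partner A the carbon C6 carries an ester group, a cyano group and the diazo unit N5-N9. In partner B the carbon C3 carries a cyano group and C8 carries a hydrogen. The bond C6-C3 forms and the bond N9-C8 forms, so a ring closes from C6, N5, N9, C8 and C3. In the product C6 has four different neighbours and bears no hydrogen.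

Now the forecast. The forecaster reasoned that the ester and cyano groups on the diazo carbon would drain its nucleophilicity. It reasoned that the cyano group would make the alkyne a good acceptor but a poor donor. To the forecaster both partners were electron-poor, so the pairing should be mismatched and the barrier should lie above that of a simple diazoalkane with an unactivated alkyne. It expected some relief from the cyano group of the alkyne and from the ester orientation. On the geometry, the forecaster thought the diazo carbon the more nucleophilic and more polarizable end, so the carbon-carbon contact should be the tighter of the two and the nitrogen-carbon contact should be the wider one. The forecaster judged the bending of the alkyne and the cost of closing the ring to be moderate at the saddle point, so it expected a central transition state.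

We turn to the calculation, geometry before energy. As to the course of the path, the path runs in one stage, and the reacting atoms form a ring of five atoms at the saddle point. The optimised saddle point has C6-C3 at 2.32 Å at the transition state. For this contact, the forecast of 2.25 Å for C6-C3 was 0.07 Å too short, which counts as a hit. The other new bond appears as N9-C8 at 2.05 Å. The forecast of 2.40 Å for N9-C8 was 0.35 Å too long. The guess that the carbon-carbon contact would be the tighter of the two does not hold: the nitrogen-carbon contact is the tighter one. For scale, the finished ring has C6-C3 at 1.51 Å at the product end of the path and N9-C8 at 1.42 Å.

How far have the bonds come at that point? A word on definitions: the bond orders are of Wiberg's kind, in the IAO basis and the charges are IAO charges, at B3LYP-D3(BJ)/def2-SVP. Bond by bond, C6-C3 has covered 27% of the way to its product bond order at the transition state, and N9-C8 has covered 35% of the way to its product bond order. Over both, the two forming bonds have made 31% of their change in bond order on average. Among the bonds already present, the calculation finds C3-C8 with a bond order of 2.36 and N5-N9 with a bond order of 2.29. On the position of the saddle point along the path, the blind forecast that the transition state would be central does not hold: the transition state is early.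

What do the frontier orbitals and the charge flow look like? For the two directions of donation, the gap from the HOMO of partner A to the LUMO of partner B at B3LYP-D3(BJ)/def2-SVP, 5.7 eV, and the gap from the HOMO of partner B to the LUMO of partner A at B3LYP-D3(BJ)/def2-SVP, 5.7 eV, are about the same. In the charge count, partner A has given up 0.08 e of charge at the transition state.

The energies remain, and they need a convention: what follows is electronic energy at PBE0-D3(BJ)/def2-TZVP on geometries from B3LYP-D3(BJ)/def2-SVP in the gas phase wherever nothing else is named, with each barrier counted from the complex of the two partners. Counted from the other starting point, the free molecules, the climb can be split into its parts: the 22.1 kcal/mol of electronic energy to distort partner A, the 11.9 kcal/mol of electronic energy to distort partner B and the electronic interaction energy of -17.0 kcal/mol between them add up to the barrier of 17.0 kcal/mol in electronic energy above the separated molecules at B3LYP-D3(BJ)/def2-SVP in the gas phase. Across the whole step the computed path shows a -36.6 kcal/mol reaction energy in electronic energy between the minima at the two ends of the path at PBE0-D3(BJ)/def2-TZVP//B3LYP-D3(BJ)/def2-SVP in the gas phase. The climb to the saddle point comes out as a barrier of 22.2 kcal/mol in electronic energy above the complex of the two partners at PBE0-D3(BJ)/def2-TZVP//B3LYP-D3(BJ)/def2-SVP in the gas phase. Against that number, the blind forecast of 20.0 kcal/mol for the barrier in electronic energy above the complex of the two partners at PBE0-D3(BJ)/def2-TZVP//B3LYP-D3(BJ)/def2-SVP in the gas phase was 2.2 kcal/mol too low.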